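Take the groups first. In `O=[S:9]1(=O)[CH2:6][CH:4]=[C:8](c2cccc(C(F)(F)F)c2)[CH2:2]1` the sulfur S9 carries two oxygens and is bonded to two ring methylene carbons, C2 and C6. C8 carries the aryl group, a phenyl ring with a trifluoromethyl group in the meta position, and C4 carries one hydrogen. C4 and C8 share the ring double bond, and neither of them touches sulfur: C8 reaches it through C2, and C4 reaches it through C6. The reactant is a five-membered ring of one sulfur and four carbons.

The reaction as drawn is `O=[S:9]1(=O)[CH2:6][CH:4]=[C:8](c2cccc(C(F)(F)F)c2)[CH2:2]1>>O=[S:9]=O.FC(F)(F)c1cccc([C:8]([CH:4]=[CH2:6])=[CH2:2])c1`.

Across the arrow the ring is gone. Sulfur leaves with both its oxygens as sulfur dioxide, `O=[S:9]=O`, and the four carbons stay behind as an open chain, the diene `[CH2:6]=[CH:4][C:8](=[CH2:2])c1cccc(C(F)(F)F)c1`. Two bonds have to go for that: C6-S9 breaks and C2-S9 breaks. No new partner joins the carbons, and they settle the account among themselves. Each methylene carbon that parts from sulfur takes a double bond to its neighbour: C6-C4 rises to a double bond and C8-C2 rises to a double bond. The old ring double bond gives way, and C4-C8 drops to a single bond. The aryl group ends up on C8, an inner carbon of the diene, with C4 as the other inner carbon and C2 and C6 as the two methylene ends. The aryl ring and its trifluoromethyl group come through the reaction as drawn with all their bonds in place.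

Each number in a solvent rests on single points at the gas-phase geometries, in electronic energy at B3LYP-D3(BJ)/def2-SVP, and is set against the gas phase; the barrier is counted from the minimum at the reactant end of the path; up to 0.5 kcal/mol counts as about the same. The calculation gives this step a barrier of 20.0 kcal/mol in the gas phase. In the conductor-like model acetonitrile raises the barrier by 1.8 kcal/mol and toluene raises it by 1.1 kcal/mol. In SMD acetonitrile raises the barrier by 2.0 kcal/mol and toluene raises it by 1.1 kcal/mol. The conductor-like model and SMD lie within 0.5 kcal/mol of each other in the barrier, for each solvent. The two oxygens stay on S9 across the arrow. Charges are IAO charges. The labelled atoms are the ring sulfur S9 and the four ring carbons C2, C4, C6 and C8, where C6-S9 breaks, C2-S9 breaks, C6-C4 rises to a double bond, C8-C2 rises to a double bond and C4-C8 drops to a single bond. At the transition state the labelled atoms bear 0.62 e less charge, signs aside, than at the reactant end of the path. Of every 100 steps computed alike whose labelled atoms bear over 0.10 e less charge, signs aside, at the transition state, acetonitrile in the conductor-like model lowers the barrier in 31, leaves it about the same in 35 and raises it in 34: this step is one of the 34 with the higher barrier; in SMD acetonitrile raises this step's barrier. This step's gas-phase barrier is better taken from ωB97M-V/def2-TZVP, which on the same geometries gives 33.4 kcal/mol.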